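Start with what hangs on the reacting atoms. In `CC(=O)[N-:8][N+:4](C)=[CH2:2]`, N8 carries an acetyl group and a formal negative charge. Its neighbour N4 carries a methyl group and a formal positive charge, and it is double-bonded to C2, a bare methylene end. The three atoms C2, N4 and N8 make up the reacting stretch of this molecule, with N4 in the middle. In `CC(=O)O[CH:3]=[CH2:1]`, C3 carries an acetoxy group through oxygen, along with one hydrogen, and it is double-bonded to C1, another bare methylene end. The product as drawn is `CC(=O)O[C@@H:3]1[N:8](C(C)=O)[N:4](C)[CH2:2][CH2:1]1`. As drawn, from left to right, this step is a 1,3-dipolar cycloaddition of an azomethine imine to an alkene. Two bonds form. C2-C1 joins the two methylene ends, and N8-C3 joins the acetylated nitrogen to the carbon that holds the acetoxy group. C2-N4 drops to a single bond, and C1-C3 drops to a single bond. The product has a new five-membered ring of two neighbouring nitrogens and three carbons, and it carries no formal charges. C3 is now a stereocentre, bearing N8, C1, the acetoxy oxygen and a hydrogen. The two barriers are taken from the separated molecules; one level serves throughout, B3LYP-D3(BJ)/def2-SVP, for geometries and harmonic frequencies too; free energies are for ideal gases at 1 atm each, 298.15 K; in this class two molecules meet at the saddle point. The transition state computed for this step is the endo one. Three terms lead from the electronic barrier to the free energy of activation: zero-point energy, thermal enthalpy, and minus the temperature times the entropy, each as a change. This step's barrier is 6.0 kcal/mol in electronic energy and 21.7 kcal/mol in free energy: a correction of +15.7 kcal/mol. Taken alone the entropy term amounts to +14.6 kcal/mol; joining two freely moving molecules into one unit at the saddle point trades translation and rotation for vibration. +14.6 kcal/mol is the median correction over 101 of the class's steps, and +13.8 kcal/mol to +15.4 kcal/mol holds four in five of them; the step told here lies over that range. For a further step of the class: its electronic barrier plus 14.6 kcal/mol, margin 0.8 kcal/mol: enough in at least four of five counted steps. The rule's answer for this step is 20.6 kcal/mol, the calculated barrier 21.7 kcal/mol; they part by 1.1 kcal/mol: outside the margin. This step's electronic barrier is better taken from ωB97M-V/def2-TZVP, which on the same geometries gives 14.5 kcal/mol.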